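`c1csc([C:5]#[N+:9][O-:3])c1.C[C:8](C(F)F)=[CH2:1]`

Start with the ring of five reacting atoms, the place where the bonds change: C5, N9 and O3 of one molecule, C1 and C8 of the other. Here is the step as drawn: `c1csc([C:5]#[N+:9][O-:3])c1.C[C:8](C(F)F)=[CH2:1]>>C[C@:8]1(C(F)F)[C:5](c2cccs2)=[N:9][O:3][CH2:1]1`

The step drawn here, read from left to right, is a 1,3-dipolar cycloaddition of a nitrile oxide to an alkene.

Read the structures with me. C5 carries the thiophene ring and is bonded to N9, and N9 is bonded to O3. C8 carries a methyl group and a difluoromethyl group, and it is double-bonded to the methylene end, C1. What has to change? C5-C8 is a new bond, and O3-C1 is a new bond. C8-C1 drops to a single bond. C5-N9 is drawn triple on the left and double on the right.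

How high is the climb to the saddle point between these two ends? And when somebody quotes you "the barrier", which number do they mean? You need a convention before any number can answer that: energies are given in electronic energy at ωB97M-V/def2-TZVP//B3LYP-D3(BJ)/def2-SVP in the gas phase and a barrier is counted from the separated molecules, unless something else is named. On that footing, the step has a 15.3 kcal/mol barrier at ωB97M-V/def2-TZVP//B3LYP-D3(BJ)/def2-SVP in the gas phase, in electronic energy, above the separated molecules.

Does that number belong to the saddle point alone? Hold the structures still and change the method used for the energy. On the geometries optimised at B3LYP-D3(BJ)/def2-SVP, the saddle point's and those of the minima on both sides, the barrier in electronic energy above the separated molecules in the gas phase comes to 10.8 kcal/mol at B3LYP-D3(BJ)/def2-SVP, 18.9 kcal/mol at M06-2X/def2-TZVP, 18.4 kcal/mol at ωB97X-D/def2-TZVP and 15.3 kcal/mol at ωB97M-V/def2-TZVP.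

How far does the barrier move from the level that produced the geometries? Look at one comparison: from B3LYP-D3(BJ)/def2-SVP to M06-2X/def2-TZVP//B3LYP-D3(BJ)/def2-SVP the barrier, counted from the separated molecules, rises by 8.1 kcal/mol; both barriers are in electronic energy in the gas phase. Now look at another: from B3LYP-D3(BJ)/def2-SVP to ωB97X-D/def2-TZVP//B3LYP-D3(BJ)/def2-SVP the barrier, counted from the separated molecules, rises by 7.6 kcal/mol; both barriers are in electronic energy in the gas phase.

Where does the path end? It ends at the product `C[C@@:8]1(C(F)F)[CH2:1][O:3][N:9]=[C:5]1c1cccs1`, whose ring holds C5, N9, O3, C1 and C8. The step has a -32.8 kcal/mol reaction energy at B3LYP-D3(BJ)/def2-SVP in the gas phase, in electronic energy, between the minima at the two ends of the path. The same step has a -41.7 kcal/mol reaction energy at ωB97M-V/def2-TZVP//B3LYP-D3(BJ)/def2-SVP in the gas phase, in electronic energy, between the minima at the two ends of the path.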